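`[NH2:10][C:2](=O)[N:9]1[CH2:7][CH2:5][N:1]([C:8](=S)[S:4]Cc2cn(Cc3ccc(C)cc3)nn2)[CH2:3][CH2:6]1`

The rings here are a benzene, a triazole and a piperazine. The benzene ring carries a methyl group and, opposite it, a methylene bridge to a nitrogen of the triazole ring; a carbon of the triazole then reaches through another methylene to sulfur S4, and S4 is bonded to the thiocarbonyl carbon C8, which sits on N1 of the piperazine ring.

`[NH2:10][C:2](=O)[N:9]1[CH2:7][CH2:5][N:1]([C:8](=S)[S:4]Cc2cn(Cc3ccc(C)cc3)nn2)[CH2:3][CH2:6]1`

Which part moves? What happens here is a piperazine ring moving out of its chair. Walk round it and you meet N1, C3, C6, N9, C7 and C5, with C5 bonded back to N1. The dithiocarbamate group sits on N1, and across the ring N9 carries the carbonyl carbon C2 with its amino nitrogen N10. A neural network potential named OrbMol v2 yielded both energies and geometries.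

Before any number existed, the forecaster saw only the drawing and the motion. The forecaster read N1 as flattened by its strong donation into the thiocarbonyl and N9 as flattened by its link to the urea carbonyl, a little softer there as N10 competed for C2. That left a flattened chair with two trigonal corners, in which only the methylene carbons C3, C6, C7 and C5 held real staggered torsions. Trigonal corners cost less in torsion than tetrahedral ones, which suggested that leaving the chair came somewhat easier than in a saturated carbocycle. Against this, the forecaster weighed the flat substituents pressing on neighbouring methylene hydrogens, the sulfur groups on C8 above all near C3 and C5, and the resistance to rotation about N1-C8 and N9-C2. Some cost was also charged for pyramidalising the nitrogens where the C3-C6 and C7-C5 torsions eclipsed. The forecaster finally placed the twist-boat above the chair, by less than in the carbocycle, and gave the remote benzyl triazole arm almost no role.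

What did the calculation find? Numbers mean gas-phase electronic energy, counted from the first minimum. The ring crosses a 6.4 kcal/mol barrier. One starting conformer underlies the barrier. The two minima are a chair and a twist-boat. The second minimum sits 1.4 kcal/mol below the first. The twist-boat holds the ring behind a return barrier of 7.8 kcal/mol. What of the links the forecaster watched? The twist about C8-N1 (zero when flat) measures about 5° in the transition structure, and the twist about N9-C2 (zero when flat) is about 5° at the saddle point. The potential was fitted to ωB97M-V/def2-TZVPD.

How did the forecast fare? On the barrier the forecaster offered 10.5 kcal/mol, which is 4.1 kcal/mol too high. The guess for end minus start, 4.5 kcal/mol, ended up 5.9 kcal/mol too high. This is the first leg of a ring inversion; the way on to the other chair was not computed.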